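In `C[C:5](=O)[C@:6]1(C)[CH:9]=[CH:3][C:2](C(F)(F)F)=[CH:8]1>>C[C:5](=O)[C@@H:8]1[C:6](C)=[CH:9][CH:3]=[C:2]1C(F)(F)F` the bond to be made is C5-C8 and the bond to be broken is C5-C6. The step drawn here, read from left to right, is a [1,5]-sigmatropic shift of an acyl group around a cyclopentadiene ring. The reactant has a ring of five carbon atoms, which run C6, C9, C3, C2 and C8 in ring order, and its two ring double bonds are drawn as C3-C9 and C8-C2. C6 is the one saturated ring carbon. It carries a methyl group and the acetyl group, whose carbonyl carbon is C5. Besides its bond to C6, C5 bears the carbonyl oxygen and a methyl group, and it keeps both of these on each side of the reaction. C8 stands between C6 and C2 in the ring and bears one hydrogen. C2 bears the trifluoromethyl group, and C9 and C3 each bear one hydrogen. Each side of the reaction is drawn with a defined configuration at its saturated ring carbon. Four further bonds change along with the two named at the start. C3-C9 drops to a single bond, and C8-C2 drops to a single bond. C6-C9 rises to a double bond, and C2-C3 rises to a double bond. In the product the saturated ring carbon is C8, which bears its hydrogen and the acetyl group. C6 keeps its methyl group and now belongs to the new C6-C9 double bond, and C2 keeps the trifluoromethyl group on the new C2-C3 double bond. Gas phase, electronic energies, barriers from the reactant at its lowest located minimum; the geometries come from B3LYP-D3(BJ)/def2-SVP. At B3LYP/def2-SVP this step's barrier is 24.1 kcal/mol, at B3LYP-D3(BJ)/def2-SVP 24.4 kcal/mol: a move by +0.3 kcal/mol. Eight of ten of the 60 steps of its class computed alike show a move between -0.4 kcal/mol and +1.2 kcal/mol, with a median of +0.3 kcal/mol: this step lies inside that span. A small median move, +0.3 kcal/mol: on a next step of this class computed alike allow for 0.9 kcal/mol around the barrier at B3LYP/def2-SVP with the median added: so near the sum came to the barrier at B3LYP-D3(BJ)/def2-SVP in eight of ten or more of these steps. For this step too the sum came within the allowance: 24.4 kcal/mol, 0.0 kcal/mol from its barrier at B3LYP-D3(BJ)/def2-SVP.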